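Seeing `[H]/[N:2]=[C:4](\C)[NH:7][CH2:8][CH:6](C)C>>C[C:6](C)=[CH2:8].[H]/[N:7]=[C:4](\C)[NH2:2]`, the forecaster thought of one cyclic event through a ring of six atoms. Read off the drawing, N2-H6 forms, H6-C6 breaks and N7-C8 breaks, while C6-C8 rises to a double bond, C4-N7 rises to a double bond and C4-N2 drops to a single bond. H6 sits on C6, which carries two methyl groups, and C8 is the methylene joined to N7. The amidine carbon C4 holds a methyl group, N2 and N7. One molecule goes in and two come out: an alkene and a smaller amidine.

The forecaster reasoned that the amidine should take up H6 at N2 with ease. It argued that the amidine formed should be about as stable as the starting one. The forecaster reasoned that the price should lie in cleaving a carbon-nitrogen sigma bond and in splitting one molecule into two. It concluded that the step should be uphill in electronic energy. It reasoned that an uphill fragmentation should have a late saddle point, one sitting past the midpoint of the path. For the height, the barrier was expected to fall in the range normal for thermal eliminations through rings of six atoms. The forecaster argued that the lack of a highly polarized acceptor should keep this one on the high side of that range. At the saddle point, H6-C6 was expected to be heavily stretched. N7-C8 was expected to be strongly elongated, and that too should go with a late saddle point.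

Now to what the calculation gives, energies to begin with. Energies are given in electronic energy at M06-2X/def2-TZVP//B3LYP-D3(BJ)/def2-SVP in the gas phase, unless something else is named, and a barrier is counted from the minimum at the reactant end of the path. For the whole fragmentation it has a 14.3 kcal/mol reaction energy in electronic energy between the minima at the two ends of the path at M06-2X/def2-TZVP//B3LYP-D3(BJ)/def2-SVP in the gas phase. The climb comes out as a 59.3 kcal/mol barrier in electronic energy above the minimum at the reactant end of the path at M06-2X/def2-TZVP//B3LYP-D3(BJ)/def2-SVP in the gas phase. The blind forecast of 46.0 kcal/mol for the barrier in electronic energy above the minimum at the reactant end of the path at M06-2X/def2-TZVP//B3LYP-D3(BJ)/def2-SVP in the gas phase was 13.3 kcal/mol too low.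

Next the breaking carbon-hydrogen bond, where the optimised structures have H6-C6 measuring 1.10 Å at the reactant end of the path and H6-C6 measuring 1.52 Å at the transition state. The forecast of 1.40 Å for H6-C6 was 0.12 Å too short. The hydrogen's new bond to nitrogen comes with N2-H6 measuring 1.18 Å and N2-H6 measuring 1.02 Å at the product end of the path. On the carbon-nitrogen side, the computed geometry has N7-C8 measuring 1.45 Å at the reactant end of the path and N7-C8 measuring 1.84 Å at the transition state. The forecast of 2.05 Å for N7-C8 was 0.21 Å too long.

Then the six changing bonds on one scale. Bond orders are Wiberg bond orders in the IAO basis and charges are IAO charges, at B3LYP-D3(BJ)/def2-SVP. The hydrogen transfer and the cleavage appear as N2-H6 with a bond order of 0.59 at the transition state, H6-C6 with a bond order of 0.29 and N7-C8 with a bond order of 0.58. In the heavy-atom frame there are C6-C8 with a bond order of 1.31, C4-N7 with a bond order of 1.46 and C4-N2 with a bond order of 1.39. As for progress, N2-H6 has covered 67% of the way to its product bond order, and H6-C6 has covered 69% of the way to its product bond order. N7-C8 has covered 43% of the way to its product bond order. The three forming and breaking bonds have made 60% of their change in bond order on average. The blind forecast that the transition state would be late does not hold: the saddle point is central.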